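Start with the azide `N#CCN=[N+]=[N-]`: a cyanomethyl group sits on one end nitrogen, and the other end is bare. Its partner in the 2-fluorophenyl member is the terminal alkyne `C#CCc1ccccc1F`, and in the benzyl member it is `C#CCCc1ccccc1`. With labels, the 2-fluorophenyl member is drawn as `N#CC[N:1]=[N+:4]=[N-:3].Fc1ccccc1C[C:9]#[CH:7]>>N#CC[n:1]1[n:4][n:3][cH:7][c:9]1Cc1ccccc1F`. The benzyl member is drawn with the same labels, as `N#CC[N:1]=[N+:4]=[N-:3].c1ccc(CC[C:9]#[CH:7])cc1>>N#CC[n:1]1[n:4][n:3][cH:7][c:9]1CCc1ccccc1`. N1 carries the cyanomethyl group, C7 carries the alkyne hydrogen, and C9 carries a methylene in both members. N1-C9 and N3-C7 form, and the product has a five-membered ring of three nitrogens and two carbons.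

The one change stands beyond that methylene. In the 2-fluorophenyl member the methylene holds a ring with fluorine on the carbon next to the point of attachment. In the benzyl member it holds a second methylene and then a plain ring. The change touches neither a reacting atom nor an atom next to one.

One would expect the demand at the forming N1-C9 bond to be practically identical in both members. The forecaster reasoned that the fluorinated ring should withdraw electron density a little through the one saturated carbon. The forecaster argued that an effect passed through an insulating carbon would be weak. The chain of the benzyl member should act as a plain alkyl group with no electronic bias. The forecaster concluded that the two barriers would lie very close together, with the fluorinated partner marginally lower.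

The setting, unless another is named: electronic energy, ωB97M-V/def2-TZVP//B3LYP-D3(BJ)/def2-SVP, the gas phase, with a barrier measured from the complex of the two partners. On the two barriers, the blind forecast that the two barriers would come out about the same does not hold: the barrier in electronic energy above the complex of the two partners at ωB97M-V/def2-TZVP//B3LYP-D3(BJ)/def2-SVP in the gas phase for the 2-fluorophenyl member, 22.5 kcal/mol, is lower than that for the benzyl member, 25.2 kcal/mol. The barrier in electronic energy above the complex of the two partners at ωB97M-V/def2-TZVP//B3LYP-D3(BJ)/def2-SVP in the gas phase of the 2-fluorophenyl member lies 2.7 kcal/mol below that of the benzyl member. The blind forecast of 0.6 kcal/mol for the gap between the two barriers in electronic energy above the complex of the two partners at ωB97M-V/def2-TZVP//B3LYP-D3(BJ)/def2-SVP in the gas phase came out 2.1 kcal/mol too small.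

Now the transition states. Charges are IAO charges and bond orders are Wiberg bond orders in the IAO basis, at B3LYP-D3(BJ)/def2-SVP. The transition state is early in both members. The bond to ask about is N1-C9, beside the methylene, then N3-C7, then the charges on the four atoms that gain bonds. The two members are about the same in the share of its change in bond order that N1-C9 has made, the share of its change in bond order that N3-C7 has made, the charge on N1, the charge on N3, the charge on C9 and the charge on C7, all at the transition state.

At the far end of the path, the reaction energy in electronic energy between the minima at the two ends of the path at ωB97M-V/def2-TZVP//B3LYP-D3(BJ)/def2-SVP in the gas phase for the benzyl member, -66.7 kcal/mol, is higher than that for the 2-fluorophenyl member, -69.4 kcal/mol.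

The geometry step supplies one more pair of barriers. The 2-fluorophenyl member has a barrier for the 2-fluorophenyl member of 17.4 kcal/mol in electronic energy above the complex of the two partners at B3LYP-D3(BJ)/def2-SVP in the gas phase. The benzyl member has a barrier for the benzyl member of 19.8 kcal/mol in electronic energy above the complex of the two partners at B3LYP-D3(BJ)/def2-SVP in the gas phase.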